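In `C[C-:6](O)[NH+:2]=[CH2:3].O[CH3:4]>>C[C:6](O)([NH:2][CH3:3])[CH2:4]O` the bonds to make are C6-C4 and C3-H4, and the bond to break is C4-H4. The steps of one class all share one pattern of changing bonds between the same elements; in this step a carbon-carbon bond forms, a carbon-hydrogen bond forms, a carbon-hydrogen bond breaks and a carbon-nitrogen double bond becomes a single bond; the members are steps that start from two molecules, taken from a public data set and computed anew. The sorting looks at the changing bonds and at which of them share an atom, at nothing beyond in the molecules; the members hold up to 10 non-hydrogen atoms.

Now the two molecules. The first, `C[C-:6](O)[NH+:2]=[CH2:3]`, holds five non-hydrogen atoms and carries two formal charges. C6 has the negative one and bears a methyl group, a hydroxyl group and N2. N2 has the positive one, bears one hydrogen and is double-bonded to C3, a methylene end. The second molecule, `O[CH3:4]`, is methanol: C4 bears the hydroxyl group and three hydrogens, and H4 is one of those three. C6-C4 forms between the two molecules, joining the charged carbon to the methanol carbon. C4-H4 breaks and C3-H4 forms, which places H4 on the methylene end. In the product, `C[C:6](O)([NH:2][CH3:3])[CH2:4]O`, neither formal charge remains. C6 is a neutral carbon bearing the methyl group, the hydroxyl group, N2 and the new hydroxymethyl group built on C4. N2 bears one hydrogen and is joined to C3 by a single bond, and C3 is now a methyl group that holds the former H4.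

Both barriers count from the separated molecules, at B3LYP-D3(BJ)/def2-SVP in the gas phase, with geometries and harmonic frequencies of that level; in this class two molecules meet at the saddle point. Zero-point energy is what a molecule's vibrations keep at absolute zero; a barrier takes in its change from starting point to saddle point. -0.2 kcal/mol: that is the correction of this step, whose barrier is 15.0 kcal/mol in electronic energy and 14.8 kcal/mol with zero-point energy. 64 steps of the class are counted: their median correction is -0.9 kcal/mol, and four of five run from -1.6 kcal/mol to -0.2 kcal/mol; this step's correction lies at the upper end of that range. For a further step of the class: its electronic barrier less 0.9 kcal/mol, margin 0.7 kcal/mol: enough in at least four of five counted steps. For this step the median correction gives 14.1 kcal/mol, the computed barrier 14.8 kcal/mol: a gap of 0.7 kcal/mol, inside the margin.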